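Notes to self, working from the drawing alone. In `Fc1cccc([C@@H:6]2[CH:8]=[CH:2][O:4]2)c1>>Fc1cccc(/[CH:6]=[CH:8]\[CH:2]=[O:4])c1`, C6 bears an aryl group, a benzene ring with fluorine meta to the point of attachment, plus one hydrogen; C8, next to it, and C2 bear one hydrogen each, and O4 bears nothing beyond its two ring bonds. The step drawn here, read from left to right, is a four-electron ring opening of a 2H-oxete.

The reactant, `Fc1cccc([C@@H:6]2[CH:8]=[CH:2][O:4]2)c1`, is a four-membered ring made of C6, C8, C2 and O4. Round the ring: C6 is the saturated ring carbon and a stereocentre as drawn, with four single bonds, to O4, to C8, to the aryl group and to its hydrogen. C8 and C2 share the one carbon-carbon double bond of the ring. C2 is also bonded to O4, and O4 links that alkene carbon to the saturated C6. Reactant and product are isomers, and both are neutral as drawn.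

Now the bonds. One bond breaks: O4-C6. No bond forms between atoms that were unbonded; the other changes are changes of order between atoms already joined. O4-C2 rises to a double bond. C8-C6 rises to a double bond. C2-C8 drops to a single bond. The aryl ring and its carbon-fluorine bond stay as they are, and the bond from C6 to the aryl group stays single as drawn.

New in the open-chain product, `[O:4]=[CH:2]/[CH:8]=[CH:6]\c1cccc(F)c1`: an aldehyde at C2, with O4 as its carbonyl oxygen, and an alkene between C6 and C8, with the aryl group on C6 drawn cis to C2. The stereocentre at C6 is gone.

The geometries come from B3LYP-D3(BJ)/def2-SVP; the barriers, electronic energies in the gas phase, count from the reactant at its lowest located minimum. This step's barrier is 24.3 kcal/mol at B3LYP-D3(BJ)/def2-SVP and 29.5 kcal/mol at ωB97M-V/def2-TZVP: it moves by +5.2 kcal/mol. The class's own record, 206 steps computed alike: a median move of +3.3 kcal/mol, eight of ten from +2.5 kcal/mol to +4.7 kcal/mol: this step lies over the upper end of that span. The barrier at B3LYP-D3(BJ)/def2-SVP with the class's median added came within 1.4 kcal/mol of the barrier at ωB97M-V/def2-TZVP in eight of ten or more of these steps: allow for as much on a next step of the class. For this step the sum is 27.6 kcal/mol and the barrier at ωB97M-V/def2-TZVP 29.5 kcal/mol: 1.9 kcal/mol apart, outside the allowance.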